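Start with me at the reactant end of the path, where every bond stands as drawn. Here is the whole step, with the reacting atoms labelled: `CO[C:2]1=[CH:9][C:4](=O)[C@H:7]1C(F)F>>CO/[C:2]([CH:9]=[C:4]=O)=[CH:7]/C(F)F`. Take the left-hand side and read it slowly. What do you see? A ring of four carbon atoms, with a carbonyl group in it and one carbon-carbon double bond.

Now put the labels on. C2 carries the methoxy group and is double-bonded to C9, which carries one hydrogen. C9 is joined to C4, the carbonyl carbon. C4 is joined to C7, and C7 closes the ring back to C2. C7 also holds the difluoromethyl group and one hydrogen.

Now go to the right-hand side. The ring is gone, so which bond has been lost? C4-C7 breaks, and it is the only bond that does. The other three ring bonds stay, with new orders. C4-C9 rises to a double bond. C2-C7 rises to a double bond. C9-C2 drops to a single bond. On this side C4 is double-bonded to both C9 and its oxygen, and C2 still carries the methoxy group.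

The step drawn here, read from left to right, is an electrocyclic ring opening of a cyclobutenone to a vinylketene.

So what is open? How high is the barrier? Where on the path does the transition state lie? How far has the ring bond stretched at that point? And how do the two ends of the path compare in energy?

When I speak of the ring bond, by bond order is meant the Wiberg bond order in the IAO basis. As for the heights, what follows is electronic energy at B3LYP-D3(BJ)/def2-SVP in the gas phase wherever nothing else is named, with each barrier counted from the minimum at the reactant end of the path.

Let us walk the path. Look at C4-C7, the bond that breaks. In the calculation, 24% into the stretch of the path in which the bonds change, the electronic energy at B3LYP-D3(BJ)/def2-SVP in the gas phase stands at 12.9 kcal/mol above the minimum at the reactant end of the path; C4-C7 is 1.85 Å long (bond order 0.68).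

Stay with the same bond. At what point of the stretch has it reached the middle of its change? C4-C7 is half changed at 48% of the stretch of the path in which the bonds change.

Now for the top. Where does the transition state lie? The transition state lies at 58% of that stretch, and judged by how far the bond changes have come, the transition state is late. What does the ring bond look like up there? At the top, 58% into the stretch of the path in which the bonds change, the electronic energy at B3LYP-D3(BJ)/def2-SVP in the gas phase stands at 20.6 kcal/mol above the minimum at the reactant end of the path; C4-C7 is 2.21 Å long (bond order 0.34).

How high is that, then? The climb comes out as a 20.6 kcal/mol barrier in electronic energy above the minimum at the reactant end of the path at B3LYP-D3(BJ)/def2-SVP in the gas phase. Beside it stands a 22.0 kcal/mol barrier in electronic energy above the minimum at the reactant end of the path at ωB97M-V/def2-TZVP//B3LYP-D3(BJ)/def2-SVP in the gas phase.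

Does the path stop anywhere on its way, then? The path has a single stage.

Take one more look at the ring bond, on the far side of the top: 95% into the stretch of the path in which the bonds change, the electronic energy at B3LYP-D3(BJ)/def2-SVP in the gas phase stands at 14.6 kcal/mol above the minimum at the reactant end of the path; C4-C7 is 2.59 Å long (bond order 0.10). The point at 95% of that stretch is not the path's end: its energy stands 14.0 kcal/mol above the minimum at the product end of the path. The calculation gives a reaction energy of 0.6 kcal/mol in electronic energy between the minima at the two ends of the path at B3LYP-D3(BJ)/def2-SVP in the gas phase.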